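`C[Si](C)(C)/[CH:7]=[CH:6]/[CH2:2][O:1][C:5](C(Cl)(Cl)Cl)=[NH:8]`

Notes to self, one step: N8-C7 has to be made and O1-C2 has to be broken, in `C[Si](C)(C)/[CH:7]=[CH:6]/[CH2:2][O:1][C:5](C(Cl)(Cl)Cl)=[NH:8]>>C[Si](C)(C)[C@H:7]([CH:6]=[CH2:2])[NH:8][C:5](C(Cl)(Cl)Cl)=[O:1]`. The step drawn here, read from left to right, is a [3,3]-sigmatropic rearrangement of an allylic imidate to an amide (the Overman type).

Start with the reactant. It has no ring as drawn. The trimethylsilyl group sits on C7, and C7 is doubly bonded to C6, with the silyl group and C2 drawn trans across that double bond. C2 is a methylene carbon carrying O1. O1 links on to C5, the imidate carbon. C5 bears the trichloromethyl group and a double bond to N8, and N8 carries one hydrogen. The atoms N8, C5, O1, C2, C6 and C7 run as one unbranched line, with N8 and C7 as its two ends, unbonded in the reactant.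

Now the changes along that line. N8-C7 forms and O1-C2 breaks. On the oxygen side, C5-O1 rises to a double bond and N8-C5 drops to a single bond. On the carbon side, C2-C6 rises to a double bond and C6-C7 drops to a single bond. At the saddle point the reacting atoms form a ring of six atoms, a chair.

New in the product: C5 is an amide carbonyl carbon, with O1 as its oxygen, still holding the trichloromethyl group. N8 bears C5, C7 and its hydrogen. C7 bears N8, the trimethylsilyl group, C6 and one hydrogen, and it is a stereocentre, drawn with one configuration. C6 and C2 make up a terminal vinyl group, with C2 as its methylene end.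

Geometries from B3LYP-D3(BJ)/def2-SVP; on them electronic energies in the gas phase, barriers from the reactant at its lowest located minimum. This step's barrier is 28.8 kcal/mol at B3LYP-D3(BJ)/def2-SVP and 28.0 kcal/mol at B3LYP-D3(BJ)/def2-TZVP: it moves by -0.8 kcal/mol. The class's own record, 85 steps computed alike: a median move of -1.3 kcal/mol, eight of ten from -2.3 kcal/mol to -0.1 kcal/mol: this step lies inside that span. In eight of ten or more of these steps the class's median, added to the barrier at B3LYP-D3(BJ)/def2-SVP, gave the barrier at B3LYP-D3(BJ)/def2-TZVP to within 1.2 kcal/mol: on a next step of the class computed alike allow for that much. On this step itself 28.8 kcal/mol with the median added gives 27.5 kcal/mol, 0.5 kcal/mol from the 28.0 kcal/mol at B3LYP-D3(BJ)/def2-TZVP: within that allowance; without the median added the miss is 0.8 kcal/mol; this step is itself among the 85 steps counted. With the geometries unchanged, a better level, ωB97M-V/def2-TZVP, gives this step a barrier of 35.0 kcal/mol.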